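In `N#Cc1ccc(-c2ccc(-[c:4]3[n:6][s:3][c:5](=O)[o:9]3)o2)cc1>>N#Cc1ccc(-c2ccc([C:4]#[N+:6][S-:3])o2)cc1.O=[C:5]=[O:9]`, two bonds have to be broken, C4-O9 and S3-C5, and no two atoms that stand apart in the reactant become bonded. The step drawn here, read from left to right, is a loss of carbon dioxide from a 1,3,4-oxathiazol-2-one to a nitrile sulfide. The reactant is a chain of three rings. At one end stands a benzene ring with a cyano group. Opposite that group, across the benzene ring, sits a furan, joined through one of the two carbons next to the furan oxygen. The other carbon next to that oxygen carries C4, and C4 is a member of the third ring, which has five atoms: C4, N6, S3, C5 and O9. Going round that ring, C4 is bonded to N6, N6 to S3, S3 to C5, C5 to O9, and O9 back to C4. The three neighbours of C4 are N6, O9 and the furan carbon, and C4 bears no hydrogen. C5 carries a carbonyl oxygen outside the ring, besides S3 and O9. N6 and S3 bear nothing beyond the ring. Breaking C4-O9 and S3-C5 opens the ring in two places and gives two fragments. One is C5 with O9 and the carbonyl oxygen: carbon dioxide, in which C5-O9 rises to a double bond. The other keeps the furan, the benzene ring and the cyano group as drawn and now carries C4, N6 and S3 in a row: C4-N6 rises to a triple bond, N6 bears a formal plus charge, and S3, bonded to N6 alone, bears a formal minus charge. Geometries from B3LYP-D3(BJ)/def2-SVP; on them electronic energies in the gas phase, barriers from the reactant at its lowest located minimum. The barrier of this step: 35.9 kcal/mol at B3LYP/def2-SVP; 35.6 kcal/mol at B3LYP-D3(BJ)/def2-SVP; the move, -0.3 kcal/mol. Over 97 steps of the class, computed alike, that change has a median of -0.2 kcal/mol; its middle eight tenths run from -0.4 kcal/mol to -0.1 kcal/mol: this step lies inside that span. A small median move, -0.2 kcal/mol: on a next step of this class computed alike allow for 0.2 kcal/mol around the barrier at B3LYP/def2-SVP with the median added: so near the sum came to the barrier at B3LYP-D3(BJ)/def2-SVP in eight of ten or more of these steps. For this step the sum is 35.7 kcal/mol and the barrier at B3LYP-D3(BJ)/def2-SVP 35.6 kcal/mol: 0.1 kcal/mol apart, within the allowance. B3LYP-D3(BJ)/def2-SVP puts this step's barrier too low: on the same geometries ωB97M-V/def2-TZVP gives 44.2 kcal/mol.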